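Reading `C/[N:4]=[N+:2](\C)[N-:3]C(=O)C(F)(F)F.C=CC[CH:9]=[CH2:7]>>C=CC[C@H:9]1[N:3](C(=O)C(F)(F)F)[N:2](C)[N:4](C)[CH2:7]1`, the bonds to be made are N4-C7 and N3-C9. As drawn, from left to right, this step is a 1,3-dipolar cycloaddition of an azimine to an alkene.

The azimine, `C/[N:4]=[N+:2](\C)[N-:3]C(=O)C(F)(F)F`, is a chain of three nitrogens: N4, N2 and N3. N4 carries a methyl group and is double-bonded to N2. N2 carries another methyl group and a formal positive charge, and a single bond joins it to N3. N3 carries the formal negative charge and a trifluoroacetyl group, attached through its carbonyl carbon. The alkene, `C=CC[CH:9]=[CH2:7]`, is a five-carbon chain with a double bond at each end, and the double bond that reacts is the one between C7 and C9. C7 is a terminal carbon with two hydrogens, and C9 carries one hydrogen and the allyl group.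

The product side holds one molecule, `C=CC[C@@H:9]1[CH2:7][N:4](C)[N:2](C)[N:3]1C(=O)C(F)(F)F`, a triazolidine: a five-membered ring of three nitrogens and two carbons, with only single bonds in the ring. Nothing is cut right through: N4-N2 drops to a single bond and C7-C9 drops to a single bond. N4-C7 joins the methyl-bearing nitrogen to the methylene of the ring, and N3-C9 joins the nitrogen with the trifluoroacetyl group to the carbon with the allyl group. The formal charges on N2 and N3 are gone in the product. C9 is a stereocentre there, drawn with one configuration.

The energies are electronic, in the gas phase; by reaction energy is meant the difference between the separate, relaxed molecules of the two sides; both levels are run on one set of geometries, from B3LYP-D3(BJ)/def2-SVP. For this step the calculation gives a reaction energy of -43.3 kcal/mol at M06-2X/def2-TZVP and of -45.1 kcal/mol at ωB97M-V/def2-TZVP: a shift of -1.8 kcal/mol. Within the class, over 232 counted steps, the same change of level shifts the reaction energy by -2.1 kcal/mol in the median, by -2.6 kcal/mol to -1.2 kcal/mol in eight of ten; this step is among those counted and lies inside that span. For a further step of this class, the estimate of the reaction energy at ωB97M-V/def2-TZVP is the value at M06-2X/def2-TZVP less 2.1 kcal/mol; 0.9 kcal/mol is the margin, that span's farthest reach from its median; that margin is on the change of level alone. For this step the rule yields -43.3 kcal/mol less 2.1 kcal/mol, that is -45.4 kcal/mol, where ωB97M-V/def2-TZVP gives -45.1 kcal/mol; the difference, 0.3 kcal/mol, is inside the margin.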